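`COc1ccccc1CC[S@H+:7][SiH2-:3]>>COc1ccccc1CC[S:7][SiH3:3]`

`C1CCC(CC[S@@H+:7][SiH2-:3])C1>>C1CCC(CC[S:7][SiH3:3])C1`

The two reactions shown share their class: either one, taken from left to right as drawn, is a shift of a hydrogen from sulfur to silicon in the Lewis adduct of a silylene with a single thiol molecule, the second half of the insertion into the S-H bond, computed in the gas phase.

Single change between the two structures: the 2-methoxyphenyl member has a benzene ring with a methoxy group on the ring carbon next to the attachment point, and the cyclopentyl member has a saturated five-membered carbon ring in that spot. On each side of each reaction, that group hangs on a two-carbon chain whose other end is bonded to S7. The changed group is therefore further off from the atoms whose bonds change: two methylene carbons lie between it and S7, and Si3 lies one atom beyond S7. Left-hand side, both members: S7 carries the chain, H7 and Si3, with a formal positive charge on S7 and a formal negative charge on Si3, and Si3 holds two hydrogens of its own. Right-hand side, both members: S7 carries the chain and Si3, Si3 holds three hydrogens, the former H7 among them, and neither atom has a formal charge. New on the right-hand side is the Si3-H7 bond. Gone from it is the S7-H7 bond.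

The four reaction energies are computed at B3LYP-D3(BJ)/def2-SVP for the gas phase; for both members the reaction energy is taken between the reactant and the product, each at its lowest located minimum, right-hand side less left-hand side; lower means more negative or less positive, and a lower member is named only where the two differ by more than 1.0 kcal/mol; the same structures, optimised at B3LYP-D3(BJ)/def2-SVP, are used for both kinds of energy, and the harmonic frequencies come from that level; the zero-point-corrected energy of a molecule is its electronic energy together with what its harmonic vibrations hold at absolute zero.

The 2-methoxyphenyl member has a reaction energy of -40.4 kcal/mol in electronic energy, the cyclopentyl member one of -43.4 kcal/mol; the cyclopentyl member's reaction energy is the lower of the two, by 3.0 kcal/mol.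

The 2-methoxyphenyl member's reaction energy in the zero-point-corrected energy amounts to -39.6 kcal/mol, the cyclopentyl member's to -42.6 kcal/mol; the difference comes to 3.0 kcal/mol, and the lower value belongs to the cyclopentyl member.

Run the cyclopentyl member's reaction forwards and the 2-methoxyphenyl member's backwards, on paper: the energy of that exchange is the cyclopentyl member's reaction energy less the 2-methoxyphenyl member's.

Between electronic energy and the zero-point-corrected energy the shifts in reaction energy are +0.8 kcal/mol for the 2-methoxyphenyl member, +0.8 kcal/mol for the cyclopentyl member; the difference is -3.0 kcal/mol both times: unchanged to the tenth.

For this class the count runs over 123 pairs, which draw on 117 reactions: one reaction energy shifts by 0.8 kcal/mol and a pair's difference by 0.1 kcal/mol (median sizes); in eight pairs out of ten the difference changes by 0.2 kcal/mol at most; for the 60 pairs that can be ranked in electronic energy, the ranking in the zero-point-corrected energy is the same in 54, reversed in none and too close to call in 6; the pairs counted for the class include this pair.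

If a pair is a new one of this class, estimate the difference in the zero-point-corrected energy by the one in electronic energy; eight times out of ten the two lie within 0.2 kcal/mol; the lower member stays the lower in 54 of 60 pairs that can be ranked; single reaction energies are shifted at least twice as much, 0.8 kcal/mol against 0.1 kcal/mol in the median; agreement between the two settings is counted; the accuracy of the harmonic treatment is a separate matter.

In this pair the difference is the same to the tenth at both settings, within the rule's 0.2 kcal/mol; and the cyclopentyl member keeps the lower reaction energy from electronic energy to the zero-point-corrected energy.

How often such an estimate holds was counted on some computed cases of the class; for further cases it may hold less often.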